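`Fc1ccccc1[C:8]#[N+:7][S-:2].C[Se][CH:6]=[CH2:1]>>C[Se][C@@H:6]1[S:2][N:7]=[C:8](c2ccccc2F)[CH2:1]1`

`CCC[C:8]#[N+:7][S-:2].C[Se][CH:6]=[CH2:1]>>CCC[C:8]1=[N:7][S:2][C@H:6]([Se]C)[CH2:1]1`

The two reactions drawn here belong to one class: read from left to right, each is a 1,3-dipolar cycloaddition of a nitrile sulfide to an alkene.

The single change between the two structures is the group on C8: the 2-fluorophenyl member carries a benzene ring there, with fluorine on the ring carbon next to the point of attachment, and the propyl member carries an open chain of three carbons. C8 gains a bond in the reaction, and the changed group sits directly on this reacting atom. The rest of the drawing is common to both members. The nitrile sulfide joins C8, N7 and S2 in a row, with a triple bond at C8-N7, a formal positive charge on N7 and a formal negative charge on S2. The alkene is methyl vinyl selenide: C6 carries the methylseleno group, and C1 is the methylene end of the double bond. Two bonds form, C8-C1 and S2-C6. C8-N7 drops to a double bond, C1-C6 drops to a single bond, and no bond breaks. Each product is a neutral isothiazoline, a five-membered ring of one sulfur, one nitrogen and three carbons. In this ring, S2 is bonded to N7 and C6, N7 is double-bonded to C8, C1 is a methylene group, and C6 is a stereocentre.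

The geometries come from the gas phase for both media; either member's barrier starts from the separated molecules; two barriers that lie 1.0 kcal/mol or less apart count as too close to call; the barriers are told in electronic energy, all of them at B3LYP-D3(BJ)/def2-SVP.

In the gas phase, the 2-fluorophenyl member has a barrier of 3.9 kcal/mol and the propyl member one of 2.4 kcal/mol; the propyl member's is the lower by 1.5 kcal/mol.

In a conductor-like polarizable continuum model of toluene one finds a barrier of 4.8 kcal/mol for the 2-fluorophenyl member and of 4.2 kcal/mol for the propyl member; with 0.6 kcal/mol between the two, the barriers are too close to call.

The 2-fluorophenyl member's barrier moves by +0.9 kcal/mol from the gas phase to the conductor-like model of toluene, the propyl member's by +1.8 kcal/mol: the gap (the propyl member's barrier less the 2-fluorophenyl member's) goes from -1.5 kcal/mol to -0.6 kcal/mol and so moves by 0.9 kcal/mol.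

Over 522 counted pairs, made of 364 reactions of this class, barriers move by 1.5 kcal/mol in the median, gaps by 0.3 kcal/mol, each taken without its sign; in eight of ten pairs the gap moves by 0.6 kcal/mol at most; 284 of the pairs have a gap that is called in the gas phase: in the conductor-like model of toluene the order is kept in 258 of these, turned round in none and too close to call in 26; this pair is one of those counted.

When a further pair of the class is taken up, the gap in the gas phase carries over to the conductor-like model of toluene as it is, within 0.6 kcal/mol in eight cases of ten; against a gap's 0.3 kcal/mol, a barrier's own median move is 1.5 kcal/mol: twice as much or more; these numbers leave aside how near the continuum model comes to the truth.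

This pair's own move of the gap, 0.9 kcal/mol, lies beyond the 0.6 kcal/mol of eight in ten; the propyl member has the lower barrier in the gas phase; in the conductor-like model of toluene the two are too close to call.

How often such an estimate holds was counted on some computed cases of the class; for further cases it may hold less often.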